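In `CC(C)[CH2:3][C:6]1([Se@:8](C)=[O:7])CCC1>>CC(C)[CH:3]=[C:6]1CCC1.C[Se:8][OH:7]`, the left side has a four-membered ring. C6 is one of its carbons and carries selenium Se8, which in turn holds a methyl group and oxygen O7. Next to C6, outside the ring, stands C3, a methylene carbon with an isopropyl group and H3 on it. Comparing the two sides: H3-C3 breaks, H3-O7 forms, C6-Se8 breaks, Se8-O7 drops to a single bond, and C3-C6 rises to a double bond. The small fragment on the right holds Se8, its methyl group, O7 and H3.

The step drawn here, read from left to right, is a selenoxide syn elimination.

Still open for these notes: how high does the saddle point of this step stand at each level, what does the reaction energy come to, and how far does each barrier lie from the one at the geometry's own level? The saddle point and the minima on both sides were optimised at B3LYP-D3(BJ)/def2-SVP, and the other two levels are single points on those geometries. The level is B3LYP-D3(BJ)/def2-SVP in the gas phase, the energies are given in electronic energy and a barrier is counted from the reactant at its lowest located minimum, unless something else is named.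

For the saddle point, the calculation arrives at a barrier that comes to 19.8 kcal/mol in electronic energy above the reactant at its lowest located minimum at B3LYP-D3(BJ)/def2-SVP in the gas phase. Next in line, a single point brings a barrier that comes to 21.7 kcal/mol in electronic energy above the reactant at its lowest located minimum at PBE0-D3(BJ)/def2-SVP//B3LYP-D3(BJ)/def2-SVP in the gas phase. The third level differs in functional and in basis set, and its single point delivers a barrier that comes to 28.0 kcal/mol in electronic energy above the reactant at its lowest located minimum at ωB97M-V/def2-TZVP//B3LYP-D3(BJ)/def2-SVP in the gas phase.

Now the reaction energies. Starting again from `CC(C)CC1([Se@](C)=O)CCC1`, the level of the geometries comes with a 4.5 kcal/mol reaction energy in electronic energy between the separate, relaxed molecules of the two sides at B3LYP-D3(BJ)/def2-SVP in the gas phase. The second level has a 7.9 kcal/mol reaction energy in electronic energy between the separate, relaxed molecules of the two sides at PBE0-D3(BJ)/def2-SVP//B3LYP-D3(BJ)/def2-SVP in the gas phase. On the third level, the calculation ends up with a 4.2 kcal/mol reaction energy in electronic energy between the separate, relaxed molecules of the two sides at ωB97M-V/def2-TZVP//B3LYP-D3(BJ)/def2-SVP in the gas phase.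

Back to the saddle point, for the shifts against the geometry's own level, in the same order. Taking the second level, going from B3LYP-D3(BJ)/def2-SVP to PBE0-D3(BJ)/def2-SVP//B3LYP-D3(BJ)/def2-SVP, in electronic energy in the gas phase, raises the barrier, counted from the reactant at its lowest located minimum, by 1.9 kcal/mol. And for the third level, going from B3LYP-D3(BJ)/def2-SVP to ωB97M-V/def2-TZVP//B3LYP-D3(BJ)/def2-SVP, in electronic energy in the gas phase, raises the barrier, counted from the reactant at its lowest located minimum, by 8.2 kcal/mol.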